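The bonds to be made in `COC[NH2+:6][BH3-:3].C/[N:8]=[CH:4]/CC(F)F>>COC[NH:6][BH2:3].C[NH:8][CH2:4]CC(F)F` are H6-N8 and H3-C4, and the bonds to be broken are H6-N6 and B3-H3. As drawn, from left to right, this step is a transfer of two hydrogens from an amine borane to an imine. The amine borane `[BH3-:3][NH2+:6]COC` carries formal charges as drawn, plus on N6 and minus on B3. N6 bears H6, a second hydrogen and a methoxymethyl group; B3 bears H3 and two further hydrogens. The imine `C/[N:8]=[CH:4]/CC(F)F` has its double bond between N8 and C4: N8 bears a methyl group, and C4 bears one hydrogen and a methylene group joined to a difluoromethyl group. C4-N8 drops to a single bond. The new bonds give the amine `C[NH:8][CH2:4]CC(F)F`, in which N8 bears the former H6 and the methyl group, and C4 bears two hydrogens, the former H3 among them; the partner product is the uncharged `[BH2:3][NH:6]COC`, in which N6 bears one hydrogen and B3 bears two. Electronic energies in the gas phase, barriers from the separated molecules; both levels on geometries from B3LYP-D3(BJ)/def2-SVP. The barrier of this step: 11.8 kcal/mol at M06-2X/def2-TZVP; 13.5 kcal/mol at ωB97M-V/def2-TZVP; the move, +1.7 kcal/mol. The moves of 122 steps computed alike in its class have the median +1.6 kcal/mol; eight of ten moves range from +0.9 kcal/mol to +2.1 kcal/mol: this step lies inside that span. On a next step computed alike the M06-2X/def2-TZVP barrier and the class's median together estimate the barrier that ωB97M-V/def2-TZVP would give, allowance 0.7 kcal/mol: it held in eight of ten or more of these steps. If nothing is added, this step's barrier at M06-2X/def2-TZVP is 1.7 kcal/mol off the one at ωB97M-V/def2-TZVP; adding the median gives 13.4 kcal/mol and leaves 0.1 kcal/mol: within the allowance. This step is not among the 122 steps counted.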